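A: Both indole units, the methylene group between them and the methyl group on one indole nitrogen stay untouched across this step, and the ring ligand and the diamine stay on ruthenium: `Cn1cc(Cc2[nH]c3ccccc3c2[CH:4]=[O:2])c2ccccc21.[RuH:1]<-1<-2<-3<-4<-56(<-[cH]7[cH]1[cH]2[cH]3[cH]4[cH]75)<-[NH2:6]CC[N]6S(C)(=O)=O>>Cn1cc(Cc2[nH]c3ccccc3c2[CH2:4][OH:2])c2ccccc21.[Ru:1]<-1<-2<-3<-4<-56([NH:6]CC[N]6S(=O)(=O)C)<-[cH]6[cH]1[cH]2[cH]5[cH]3[cH]46`.

B: The ligands of Ru1 at the start include benzene and a mesylated ethylenediamine. Ru1 also carries the hydrogen H1, and N6 of the diamine, itself bonded to Ru1, carries the hydrogen H6. The other indole, whose nitrogen carries a hydrogen, holds the aldehyde, made of carbon C4 and oxygen O2, next to the methylene group.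

A: Geometries and energies were produced by a neural network potential named OrbMol v2. What kind of step does it follow here?

B: The drawing shows a transfer of two hydrogens, one from ruthenium and one from nitrogen, to a carbonyl group.

A: Which bonds take part?

B: In the drawing C4-H1 and O2-H6 form, and Ru1-H1 and N6-H6 break. At the finish an alcohol group stands on that indole in place of the aldehyde.

A: How do the partners lie?

B: The two drawn molecules lie together as a single complex at the start and at the end. In the arrangement computed, the aromatic ring on C4 points away from the ring ligand of Ru1.

A: The forecaster was given the structures, the type of step, the method and a remark on the start, but no number. The forecaster read the step as a concerted outer-sphere transfer, with the aldehyde lying against the edge formed by the metal hydride and the amine, and it judged that the hydrogen bond from N6-H6 to O2 already polarized the carbonyl in the starting minimum. It expected the proton to lag behind the hydride, leaving an asynchronous saddle point dominated by hydride motion. It judged the aldehyde a poor acceptor, reasoning that the indole nitrogen pushed electron density through the ring into C4 and gave that carbon the character of a vinylogous amide. It reasoned that reduction destroyed this conjugation, which raised both the barrier and the reaction energy against a simple aromatic aldehyde and moved the saddle point later, with C4-H1 fairly short. It reasoned that the sulfonyl group made the amido nitrogen a better electron sink and stabilized the unsaturated metal product, offsetting part of that penalty. It judged that the saddle point lacked any attractive contact between the aromatic ring and the benzene ligand, a loss it counted as minor. It expected the product alcohol to stay hydrogen-bonded to the amido nitrogen, keeping the step mildly uphill.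

B: OrbMol v2 imitates ωB97M-V/def2-TZVPD; a small network taught at this level on similar steps corrected the electronic energies.

A: Electronic energies hold no zero-point energy, and a hydrogen moves in this step.

B: Barriers are counted from the starting form, as gas-phase electronic energy. This step carries a 27.5 kcal/mol barrier.

A: Just one starting conformer and arrangement of the partners was followed.

B: The step ends 9.3 kcal/mol above its start.

A: How did the forecast fare on those energies?

B: The guess for the barrier, 11.0 kcal/mol, proved 16.5 kcal/mol too low. For the end minus the start the guess stood at 4.0 kcal/mol, 5.3 kcal/mol too low.

A: What stands at the top?

B: The hydride still bridges metal and carbon at the saddle point, nearer to carbon, while the proton is on the move. C4-H1 is 1.24 Å at the top. On C4-H1 at the transition state the forecaster said 1.55 Å, which is 0.31 Å too long.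

A: And the metal side of that hydride?

B: At the top Ru1-H1 reads 1.89 Å. On Ru1-H1 in the transition structure the forecaster named 1.76 Å, which is 0.13 Å too short.

A: And the proton?

B: N6-H6 comes to 1.23 Å at the top. O2-H6 comes to 1.25 Å at the top.

A: What are the angles at the moving hydrogens?

B: The angle Ru1-H1-C4 measures 140° at the top. The angle N6-H6-O2 is 163° at the top.

A: And the frame around them?

B: Ru1-N6 stands at 2.08 Å at the top. O2-C4 comes to 1.33 Å at the top.

A: What is left out, and what stays open?

B: No bond lengths are given for the start and the end, as too few were checked. A stop on the way, at an ion pair in which only the hydride has moved, is not ruled out by this method, and it would mean a second saddle point.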